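`CC/[CH:7]=[N+:5](/C)[O-:4].N#CC[CH:6]=[CH2:8]`

Five atoms carry the whole change at the saddle point: O4, N5 and C7 of the nitrone, C6 and C8 of the alkene, arranged as a ring, in the exo shape. The nitrone is `CC/[CH:7]=[N+:5](/C)[O-:4]`, with the negative oxygen O4 on the positive nitrogen N5, a methyl group on that nitrogen and an ethyl group on C7. The alkene is `N#CC[CH:6]=[CH2:8]`. Its inner carbon C6 bears the methylene group that leads to the cyano group, and C8 is the free methylene end.

Reading the product `CC[C@@H:7]1[N:5](C)[O:4][C@H:6](CC#N)[CH2:8]1` against these two, the bond changes can be picked out by hand. C7-C8 forms. O4-C6 forms. C7-N5 drops to a single bond, and C8-C6 drops to a single bond as well. The oxygen thus ends up on the substituted carbon of the alkene, and the cyanomethyl group stands next to the ring oxygen in the product.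

For somebody who wants to plan with such a result, the open points are plain ones. How high is the barrier for this step? How does that number depend on the level chosen for the energy? The saddle point and the minima on both sides were optimised once, and the other levels are single points on those structures. On conventions: the level is B3LYP-D3(BJ)/def2-SVP in the gas phase and the energies are given in electronic energy, unless something else is named; a barrier is counted from the separated molecules.

The geometry's own level comes at the start of the list, and the calculation finds a barrier of 7.0 kcal/mol in electronic energy above the separated molecules at B3LYP-D3(BJ)/def2-SVP in the gas phase. The single point with the same hybrid in its plain form yields a barrier of 14.0 kcal/mol in electronic energy above the separated molecules at B3LYP/6-31G(d)//B3LYP-D3(BJ)/def2-SVP in the gas phase. The remaining level returns a barrier of 5.8 kcal/mol in electronic energy above the separated molecules at PBE0-D3(BJ)/def2-SVP//B3LYP-D3(BJ)/def2-SVP in the gas phase.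

What does the ring closure release? At the geometry's own level the computed value is a reaction energy of -31.7 kcal/mol in electronic energy between the separate, relaxed molecules of the two sides at B3LYP-D3(BJ)/def2-SVP in the gas phase. Next stands a reaction energy of -26.1 kcal/mol in electronic energy between the separate, relaxed molecules of the two sides at B3LYP/6-31G(d)//B3LYP-D3(BJ)/def2-SVP in the gas phase. The list ends with a reaction energy of -38.6 kcal/mol in electronic energy between the separate, relaxed molecules of the two sides at PBE0-D3(BJ)/def2-SVP//B3LYP-D3(BJ)/def2-SVP in the gas phase.

Now the shifts in the barrier against the geometry's own level, in the same order. Going from B3LYP-D3(BJ)/def2-SVP to B3LYP/6-31G(d)//B3LYP-D3(BJ)/def2-SVP, in electronic energy in the gas phase, raises the barrier, counted from the separated molecules, by 7.0 kcal/mol. Going from B3LYP-D3(BJ)/def2-SVP to PBE0-D3(BJ)/def2-SVP//B3LYP-D3(BJ)/def2-SVP, in electronic energy in the gas phase, lowers the barrier, counted from the separated molecules, by 1.2 kcal/mol.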